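The reactant is an open chain in which a secondary amine nitrogen joins a dimethyl-substituted alkene to a carbon that bears two methyl groups and a primary amino group. In the product, drawn with separated formal charges, the amino group stands on the former alkene carbon: `C[C:2](C)=[CH:6][NH:3][C:5](C)(C)[NH2:1]>>C[C:2](C)(/[CH:6]=[NH+:3]\[C-:5](C)C)[NH2:1]`. One bond forms, C2-N1, and one bond breaks, C5-N1.

Bond by bond, the Wiberg order (IAO basis, at B3LYP-D3(BJ)/def2-SVP) at the reactant end of the path, then at the transition state, then at the product end: C2-N1 0.00, 0.71, 0.97; C5-N1 1.00, 0.79, 0.01; C5-N3 0.96, 1.11, 1.40; C2-C6 1.82, 1.16, 1.01. In addition, C6-N3 goes from a single to a double bond in the drawing.

The amino nitrogen travels from the carbon next to the chain nitrogen to the dimethyl end of the alkene, and among the bonds that form or break the one furthest along at the transition state is C2-N1, which forms, at 73% of its change in bond order; the one least far along is C5-N1, which breaks, at 21%. A synchronicity of 1 would mean that the bonds that form or break (C2-N1 and C5-N1) have all gone through the same share of their change in bond order at the transition state; it is 0.45, and the bonds that only change their order are not counted in it.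

The IAO charges on the labelled atoms, at B3LYP-D3(BJ)/def2-SVP, in e, again at the reactant end of the path, the transition state and the product end: C5 0.25, 0.24, 0.00; N1 -0.55, -0.30, -0.55; C2 0.02, 0.15, 0.15; C6 -0.09, -0.50, -0.28; N3 -0.39, -0.38, -0.09.

N1 is the nitrogen of the migrating amino group, and C6 is the alkene carbon with one hydrogen, placed between C2 and the chain nitrogen N3; of the three places it is at the transition state that N1 is most positive: by 0.25 e against the reactant end of the path, by 0.25 e against the product end; of the three places it is at the transition state that C6 is most negative: by 0.41 e against the reactant end of the path, by 0.22 e against the product end. Summed without regard to sign, the charge on the labelled atoms is larger at the transition state than at either end of the path.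

Both the bond that forms and the bond that breaks end at N1. The Wiberg orders of an atom's own changing bonds, summed at the reactant end of the path, then at the transition state, then at the product end: N1 (C2-N1 and C5-N1): 1.00, 1.50, 0.98, with its highest value at the transition state. Of every 100 labelled nitrogen and oxygen atoms, in the steps computed for this set as this one was, that have two or more changing bonds and are more positive at the transition state than at either end of the path, the sum of these bonds' orders is highest at the transition state, by 0.10 or more against both ends, in 97, neither highest nor lowest by that much in 2, and lowest in 1; N1 is one of the 97 with the highest sum at the transition state.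

For this transfer of the amino group along the chain the calculation finds a barrier of 69.1 kcal/mol in electronic energy above the minimum at the reactant end of the path at ωB97M-V/def2-TZVP//B3LYP-D3(BJ)/def2-SVP in the gas phase.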